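Notes on one pair. The oxazol-2-yl member: `[CH:1]#[N+:8][O-:9].c1coc([CH:4]=[S:7])n1>>c1coc([C@@H:4]2[O:9][N:8]=[CH:1][S:7]2)n1`. The hydrogen member: `[CH:1]#[N+:8][O-:9].[CH2:4]=[S:7]>>[CH:1]1=[N:8][O:9][CH2:4][S:7]1`. Taken from left to right as drawn, each of the two reactions is a 1,3-dipolar cycloaddition of a nitrile oxide to a thiocarbonyl group.

One thing differs between the two drawings: the group on C4 is an oxazol-2-yl ring in the oxazol-2-yl member and a hydrogen atom in the hydrogen member. The left-hand side of each reaction has two separate molecules. One is the nitrile oxide, with C1 triple-bonded to N8, a positive formal charge on N8 and a negative formal charge on O9. The other is the thiocarbonyl partner, with S7 double-bonded to C4. The right-hand side of each has one molecule, a five-membered ring of C1, N8, O9, C4 and S7. Two bonds form: C1-S7 and O9-C4. No connection between two atoms is lost outright. C1-N8 drops to a double bond, S7-C4 drops to a single bond, and the formal charges on N8 and O9 are gone. The changed group sits directly on C4, an atom whose bonds change, on both sides of the reaction. On the left, the oxazol-2-yl ring is attached to C4 through its carbon between ring oxygen and ring nitrogen, and C4 bears one hydrogen; in the hydrogen member, C4 bears two hydrogens. On the right, C4 is the ring atom between O9 and S7, and it carries the group as a substituent.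

Reaction energies are ranked with their signs, the more negative being the lower, and not ranked at 1.0 kcal/mol or less apart; the four numbers rest on the structures optimised at B3LYP-D3(BJ)/def2-SVP; the four reaction energies are electronic energies, computed for the gas phase; for both members the reaction energy is taken between the separate, relaxed molecules of the two sides, right-hand side less left-hand side. At B3LYP-D3(BJ)/def2-SVP the oxazol-2-yl member shows a reaction energy of -35.4 kcal/mol, the hydrogen member one of -43.0 kcal/mol; the difference comes to 7.6 kcal/mol, and the lower value belongs to the hydrogen member. At ωB97M-V/def2-TZVP, -44.5 kcal/mol is computed as the reaction energy of the oxazol-2-yl member, -49.9 kcal/mol as that of the hydrogen member; the difference comes to 5.4 kcal/mol, and the lower value belongs to the hydrogen member. On paper, the hydrogen member's reaction forwards and the oxazol-2-yl member's backwards add up to an exchange, whose energy is the hydrogen member's reaction energy less the oxazol-2-yl member's. The shifts from B3LYP-D3(BJ)/def2-SVP to ωB97M-V/def2-TZVP are -9.1 kcal/mol (the oxazol-2-yl member) and -6.9 kcal/mol (the hydrogen member); the difference was -7.6 kcal/mol and becomes -5.4 kcal/mol: a change of 2.2 kcal/mol. In this class, where 83 pairs of 59 reactions are counted, one reaction energy shifts by 7.5 kcal/mol and a pair's difference by 0.8 kcal/mol (median sizes); in eight pairs out of ten the difference changes by 1.4 kcal/mol at most; of 55 pairs with a lower member at B3LYP-D3(BJ)/def2-SVP, that member is still the lower at ωB97M-V/def2-TZVP in 50, the other one in none, and the call is too close in 5; this pair was itself counted for the class. Looking ahead to the next pair of this class, take the difference as it stands at B3LYP-D3(BJ)/def2-SVP and use that value at ωB97M-V/def2-TZVP: eight pairs out of ten stay within 1.4 kcal/mol; the lower member stays the lower in 50 of 55 pairs that can be ranked; single reaction energies are shifted at least twice as much, 7.5 kcal/mol against 0.8 kcal/mol in the median; the counts compare one setting with the other and give no verdict on either level. Carried over unchanged, this pair's difference would be off by 2.2 kcal/mol, outside the 1.4 kcal/mol allowed; the ranking is the same both times: the hydrogen member lies lower at B3LYP-D3(BJ)/def2-SVP and at ωB97M-V/def2-TZVP.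

How often such an estimate holds was counted on some computed cases of the class; for further cases it may hold less often.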